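`CC(=O)c1ccc([C@H:3]2[CH:9]=[CH:7][CH:8]=[CH:6]2)cc1`

Let us start with the bonds. H3-C3 breaks and H3-C6 forms: the hydrogen leaves the ring carbon that carries the aryl group and arrives on its neighbour in the five-membered ring. We draw the reactant as `CC(=O)c1ccc([C@H:3]2[CH:9]=[CH:7][CH:8]=[CH:6]2)cc1` and the product as `CC(=O)c1ccc([C:3]2=[CH:9][CH:7]=[CH:8][CH2:6]2)cc1`. In the drawings the double bonds move round as well. C3-C9 rises to a double bond and C9-C7 drops to a single bond. C7-C8 rises to a double bond and C8-C6 drops to a single bond. The acetyl group on the benzene ring is drawn the same on both sides of the arrow.

There is one saddle point for this step, and yet we can quote several barriers for it. How high is the climb, and what does each way of counting energy do to it? Before any energy goes on the board we fix our convention: the level is ωB97M-V/def2-TZVP//B3LYP-D3(BJ)/def2-SVP in the gas phase and the energies are given in electronic energy, unless something else is named; a barrier is counted from the reactant at its lowest located minimum.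

In that convention the hydrogen shift has a barrier of 24.0 kcal/mol in electronic energy above the reactant at its lowest located minimum at ωB97M-V/def2-TZVP//B3LYP-D3(BJ)/def2-SVP in the gas phase. Now we walk through the kinds of energy one at a time. What does the zero-point energy do? As computed, going from electronic energy to electronic energy with zero-point energy at B3LYP-D3(BJ)/def2-SVP in the gas phase lowers the barrier, counted from the reactant at its lowest located minimum, by 2.2 kcal/mol. With the thermal terms added, we write down a barrier of 21.6 kcal/mol in enthalpy above the reactant at its lowest located minimum at ωB97M-V/def2-TZVP//B3LYP-D3(BJ)/def2-SVP in the gas phase.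

Next comes the free energy, and here we have a choice in how the soft vibrations are handled. In the treatment after Grimme, the entropy of each vibration is placed between that of a harmonic oscillator and that of a free rotor, sliding toward the rotor as the vibration gets softer, while zero-point energy and enthalpy stay harmonic. With that treatment the calculation finds a barrier of 22.0 kcal/mol in free energy (low modes after Grimme, 1 atm) above the reactant at its lowest located minimum at ωB97M-V/def2-TZVP//B3LYP-D3(BJ)/def2-SVP in the gas phase. Changing the standard state, the same saddle point shows a barrier of 22.0 kcal/mol in free energy (low modes after Grimme, 1 M) above the reactant at its lowest located minimum at ωB97M-V/def2-TZVP//B3LYP-D3(BJ)/def2-SVP in the gas phase. And with every vibration kept harmonic, the entry on our board is a barrier of 22.2 kcal/mol in free energy (harmonic, 1 atm) above the reactant at its lowest located minimum at ωB97M-V/def2-TZVP//B3LYP-D3(BJ)/def2-SVP in the gas phase.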